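The forecaster could see the drawn structures, the bonds that change, the level and the medium. What it lacked was every number of the calculation. The step before it runs `c1ccc([N+:5](=[CH2:2])[O-:6])cc1.CC(=O)N[CH:8]=[CH2:7]>>CC(=O)N[C@@H:8]1[O:6][N:5](c2ccccc2)[CH2:2][CH2:7]1`. As drawn, from left to right, this step is a 1,3-dipolar cycloaddition of a nitrone to an alkene. Partner A is `[CH2:2]=[N+:5]([O-:6])c1ccccc1`, which bears C2, N5 and O6, and partner B is `[CH2:7]=[CH:8]NC(C)=O`, which bears C7 and C8.

What changes on paper? Two bonds form, C2-C7 and O6-C8. C2-N5 drops to a single bond, and C7-C8 drops to a single bond. The product is drawn with a five-membered ring. In that product the phenyl group stands on N5 and the acetamido group on C8.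

What would someone reason from this alone? The forecaster reasoned that both partners should have their large frontier coefficients at C2 and C7. It concluded that C2-C7 would be the closer contact at the saddle point. The forecaster argued that O6-C8 would stay longer because the amide nitrogen on C8 should let the oxygen approach from farther away. The forecaster expected a barrier near the values of nitrones. It thought that the electron-rich alkene would lower that barrier slightly. The forecaster concluded that the transition state would be early because the reaction should be strongly exothermic and the bonds should still be long.

How close do the atoms stand at the saddle point? The optimised structure has a single imaginary frequency of 382i cm-1. The carbon-carbon bond ends the path with C2-C7 at 1.54 Å at the product end of the path. The same pair of atoms at the saddle point shows C2-C7 at 2.08 Å at the transition state. The forecast of 2.20 Å for C2-C7 was 0.12 Å too long, which counts as a hit.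

The carbon-oxygen bond comes next. The path ends with O6-C8 at 1.43 Å at the product end of the path. At the saddle point the structure has O6-C8 at 2.35 Å at the transition state. The forecast of 2.40 Å for O6-C8 was 0.05 Å too long, which counts as a hit.

How high is the climb to this geometry? The level is PBE0-D3(BJ)/def2-TZVP//B3LYP-D3(BJ)/def2-SVP in the gas phase, the energies are given in enthalpy and a barrier is counted from the separated molecules, unless something else is named. The step as drawn has a -34.4 kcal/mol reaction energy at PBE0-D3(BJ)/def2-TZVP//B3LYP-D3(BJ)/def2-SVP in the gas phase, in enthalpy, between the separate, relaxed molecules of the two sides. Bending the two molecules into their saddle-point shapes comes at a cost: the electronic distortion energy of partner B at B3LYP-D3(BJ)/def2-SVP in the gas phase, 9.2 kcal/mol, is smaller than that of partner A, 12.6 kcal/mol. Against this cost stands an electronic interaction energy of -21.4 kcal/mol between the two distorted partners at the transition state at B3LYP-D3(BJ)/def2-SVP in the gas phase. The calculation arrives at a 6.3 kcal/mol barrier at PBE0-D3(BJ)/def2-TZVP//B3LYP-D3(BJ)/def2-SVP in the gas phase, in enthalpy, above the separated molecules. The blind forecast of 15.0 kcal/mol for the barrier in enthalpy above the separated molecules at PBE0-D3(BJ)/def2-TZVP//B3LYP-D3(BJ)/def2-SVP in the gas phase was 8.7 kcal/mol too high.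

Has charge passed from one molecule to the other by this point? Charges are IAO charges and bond orders are Wiberg bond orders in the IAO basis, at B3LYP-D3(BJ)/def2-SVP. Partner A has taken up 0.12 e of charge at the transition state, and partner B has given up 0.12 e of charge at the transition state.

How far have the bonds come on the way to the product? Of the two drawn double bonds, the saddle-point structure shows a C2-N5 bond order of 1.31 at the transition state and a C7-C8 bond order of 1.46. On the forming side, the bond order of C2-C7 at the transition state, 0.45, is larger than that of O6-C8, 0.24. C2-C7 stands at 46% of its change in bond order at the transition state, and O6-C8 stands at 26% of its change in bond order. The two forming bonds have made 36% of their change in bond order on average. The blind forecast that the transition state would be early holds: the saddle point is early.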